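Student: What happens to the barrier when the hydrogen on the nitrile oxide carbon is exchanged for a 4-nitrophenyl group?

Tutor: Let us read the drawings. In the hydrogen member the reaction is `[CH:1]#[N+:7][O-:4].C[C:5]1=[CH:9]C1>>C[C@:5]12C[C@H:9]1[CH:1]=[N:7][O:4]2`. The three-atom unit C1, N7, O4 meets the ring double bond C9-C5 of `C[C:5]1=[CH:9]C1`. C1-C9 forms and O4-C5 forms, and the reacting atoms make a ring of five atoms at the transition state. C5 carries the methyl group, C9 carries a hydrogen. In the 4-nitrophenyl member the dipole is `O=[N+]([O-])c1ccc([C:1]#[N+:7][O-:4])cc1`, and the alkene partner is unchanged. The varied group sits directly on C1, an atom that receives a new bond.

A forecaster who saw only the structures reasoned that the unsubstituted dipole would be the least stabilised and should bend readily toward the shape it needs. It reasoned that an aryl ring would conjugate with the carbon-nitrogen triple bond, and that part of this conjugation would have to be given up on the way to the transition state. The nitro group was expected to improve the dipole's interaction with the alkene, but the forecaster thought that this would recover only part of the cost. It also expected some contact between the aryl ring and the groups around C9. The forecaster therefore expected the hydrogen member to have the lower barrier, with a gap that the nitro group would keep small.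

For what follows, energies are given in electronic energy at ωB97M-V/def2-TZVP//B3LYP-D3(BJ)/def2-SVP in the gas phase, unless something else is named, and a barrier is counted from the separated molecules. On the order of the two members, the blind forecast that the hydrogen member would have the lower barrier does not hold: the barrier in electronic energy above the separated molecules at ωB97M-V/def2-TZVP//B3LYP-D3(BJ)/def2-SVP in the gas phase for the hydrogen member, 11.4 kcal/mol, is higher than that for the 4-nitrophenyl member, 9.2 kcal/mol. From one member to the other, the barrier in electronic energy above the separated molecules at ωB97M-V/def2-TZVP//B3LYP-D3(BJ)/def2-SVP in the gas phase of the 4-nitrophenyl member lies 2.2 kcal/mol below that of the hydrogen member. As to the size of the gap, the blind forecast of 2.0 kcal/mol for the gap by which the hydrogen member would lie below the other, both barriers taken in electronic energy above the separated molecules at ωB97M-V/def2-TZVP//B3LYP-D3(BJ)/def2-SVP in the gas phase, came out 4.2 kcal/mol too large.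

Now the two transition states. A word on terms: by bond order is meant the Wiberg bond order in the IAO basis, by charge the IAO charge, at B3LYP-D3(BJ)/def2-SVP. On the position along the path, the transition state is early in both members. The group stands on C1. The atom to ask about next is C1 itself: the charge on C1 at the transition state of the hydrogen member, -0.15 e, is more negative than that at the transition state of the 4-nitrophenyl member, 0.03 e. For the two forming bonds and the other reacting atoms, the two members are about the same in the share of its change in bond order that C1-C9 has made, the share of its change in bond order that O4-C5 has made, the charge on O4, the charge on C9 and the charge on C5, all at the transition state. At the end of the step, the reaction energy in electronic energy between the separate, relaxed molecules of the two sides at ωB97M-V/def2-TZVP//B3LYP-D3(BJ)/def2-SVP in the gas phase for the 4-nitrophenyl member, -76.9 kcal/mol, is lower than that for the hydrogen member, -74.3 kcal/mol. Taken at the geometry's own level, the barrier in electronic energy above the separated molecules at B3LYP-D3(BJ)/def2-SVP in the gas phase for the hydrogen member, 7.3 kcal/mol, is higher than that for the 4-nitrophenyl member, 5.1 kcal/mol.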